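`C[C:5]([CH3:9])=[C:3](C)[C:4](c1cccnc1)=[O:1]`

Let us start at the board with what sits around the reacting atoms. C5 carries two methyl groups, and one of them, C9, is the methyl group that holds H9. C3 carries a third methyl group, and C4 carries the pyridyl ring and the carbonyl oxygen O1.

We write the step as `C[C:5]([CH3:9])=[C:3](C)[C:4](c1cccnc1)=[O:1]>>C[C:5](=[CH2:9])/[C:3](C)=[C:4](/c1cccnc1)[OH:1]`.

As drawn, from left to right, this step is a [1,5] sigmatropic shift of hydrogen from a methyl group, cis to the carbonyl group, to the oxygen of an enone or enal, giving a dienol.

The H9-C9 bond breaks and the H9-O1 bond forms. C9-C5 rises to a double bond, C3-C4 rises to a double bond, C5-C3 drops to a single bond and C4-O1 drops to a single bond.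

What can we say with no numbers at hand? The forecaster reasoned that the strong carbon-hydrogen bond of the methyl group would be partly broken before the oxygen-hydrogen bond had formed much. The forecaster argued that the cyclic arrangement would be costly in geometry. The forecaster reasoned that the methyl groups should stabilise positive character at the carbon end, and that the pyridyl ring should help delocalise charge at the oxygen end. For the end of the step, the forecaster reasoned that a ketone should lie below its enol. It thought the conjugated dienol would recover part of the lost carbonyl stability. The forecaster expected the dienol to lie above the reactant all the same.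

From here on, the level is ωB97M-V/def2-TZVP//B3LYP-D3(BJ)/def2-SVP in the gas phase, the energies are given in electronic energy and a barrier is counted from the reactant at its lowest located minimum, unless something else is named. The climb to the saddle point comes out as a barrier of 32.6 kcal/mol at ωB97M-V/def2-TZVP//B3LYP-D3(BJ)/def2-SVP in the gas phase, in electronic energy, above the reactant at its lowest located minimum. The blind forecast of 35.0 kcal/mol for the barrier in electronic energy above the reactant at its lowest located minimum at ωB97M-V/def2-TZVP//B3LYP-D3(BJ)/def2-SVP in the gas phase proved 2.4 kcal/mol too high.

Now we walk through the kinds of energy. Zero-point energy comes in first, and that brings us to a barrier of 30.0 kcal/mol at ωB97M-V/def2-TZVP//B3LYP-D3(BJ)/def2-SVP in the gas phase, in electronic energy with zero-point energy, above the reactant at its lowest located minimum. The enthalpy of activation is the difference in enthalpy between saddle point and reactant, which puts zero-point energy, thermal energy and the pressure-volume term on top of the electronic energy. Here we have a barrier of 29.2 kcal/mol at ωB97M-V/def2-TZVP//B3LYP-D3(BJ)/def2-SVP in the gas phase, in enthalpy, above the reactant at its lowest located minimum. Free energy is next, with a barrier of 31.2 kcal/mol at ωB97M-V/def2-TZVP//B3LYP-D3(BJ)/def2-SVP in the gas phase, in free energy (harmonic, 1 atm), above the reactant at its lowest located minimum. Treating the low modes after Grimme gives a barrier of 30.9 kcal/mol at ωB97M-V/def2-TZVP//B3LYP-D3(BJ)/def2-SVP in the gas phase, in free energy (low modes after Grimme, 1 atm), above the reactant at its lowest located minimum. Moving the harmonic count to the other standard state brings a barrier of 31.2 kcal/mol at ωB97M-V/def2-TZVP//B3LYP-D3(BJ)/def2-SVP in the gas phase, in free energy (harmonic, 1 M), above the reactant at its lowest located minimum. The Grimme count on that same standard state comes to a barrier of 30.9 kcal/mol at ωB97M-V/def2-TZVP//B3LYP-D3(BJ)/def2-SVP in the gas phase, in free energy (low modes after Grimme, 1 M), above the reactant at its lowest located minimum.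

From where are we counting? Up to now every count has stood on the reactant's lowest minimum. The path itself starts from a minimum of its own, and from that zero the calculation has a barrier of 32.3 kcal/mol at ωB97M-V/def2-TZVP//B3LYP-D3(BJ)/def2-SVP in the gas phase, in electronic energy, above the minimum at the reactant end of the path.

Where does the step lead? The step has a 10.8 kcal/mol reaction energy at ωB97M-V/def2-TZVP//B3LYP-D3(BJ)/def2-SVP in the gas phase, in electronic energy, between the minima at the two ends of the path. It also has an 11.1 kcal/mol reaction energy at ωB97M-V/def2-TZVP//B3LYP-D3(BJ)/def2-SVP in the gas phase, in electronic energy, between the reactant and the product, each at its lowest located minimum. The calculation adds a 10.9 kcal/mol reaction energy at B3LYP-D3(BJ)/def2-SVP in the gas phase, in electronic energy, between the minima at the two ends of the path. The blind forecast of 10.0 kcal/mol for the reaction energy in electronic energy between the reactant and the product, each at its lowest located minimum at ωB97M-V/def2-TZVP//B3LYP-D3(BJ)/def2-SVP in the gas phase proved 1.1 kcal/mol too low, which counts as a hit.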